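`C[c:4]1c(=O)o[cH:1][cH:7][cH:9]1.c1csc([C:5]#[CH:2])c1`

Let us start at the board with the two structures. The pyrone ring carries a methyl group on C4, and C4 is bonded to the carbonyl carbon. Across the ring, C1 carries a hydrogen and is bonded to the ring oxygen. On the alkyne, C5 carries the thienyl group and C2 carries a hydrogen. We write the step out in full: `C[c:4]1c(=O)o[cH:1][cH:7][cH:9]1.c1csc([C:5]#[CH:2])c1>>C[C@:4]12C(=O)O[C@H:1]([CH:7]=[CH:9]1)[CH:2]=[C:5]2c1cccs1`.

As drawn, from left to right, this step is a Diels-Alder reaction of a 2-pyrone with an alkyne.

Two bonds form, C4-C5 and C1-C2. The ring oxygen and the carbonyl carbon end up in one of the bridges between C1 and C4.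

What would that cost? The forecaster reasoned that the price would lie in distorting both partners and in giving up delocalization in the pyrone ring. The forecaster expected the methyl group on C4 to push the barrier up a little at the forming C4-C5 bond. It thought the thienyl group would polarize the alkyne without strongly activating it. An alkyne should also reach the saddle point less easily, since its carbons would have to bend away from linear. The forecaster concluded that the barrier would be of the order found for an unactivated pairing.

For the overall energy, the forecaster reasoned that two new sigma bonds in place of two pi bonds should release a good deal. It expected the bridged product and the lost ring delocalization to give part of that back, while it expected conjugation of the new alkene with the thienyl group to help. The forecaster judged that the step would still be clearly downhill.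

How high does the calculation put the climb? Unless something else is named, an energy here is an electronic energy at ωB97M-V/def2-TZVP on geometries from B3LYP-D3(BJ)/def2-SVP in the gas phase, and a barrier is counted from the separated molecules. We begin with the saddle point itself. Keeping the structures of the saddle point and of the minima on both sides as B3LYP-D3(BJ)/def2-SVP gave them, the barrier in electronic energy above the separated molecules in the gas phase is 14.1 kcal/mol at B3LYP-D3(BJ)/def2-SVP, 17.8 kcal/mol at B3LYP-D3(BJ)/def2-TZVP, 21.8 kcal/mol at M06-2X/def2-TZVP and 22.1 kcal/mol at ωB97M-V/def2-TZVP.

On the height of the climb, the blind forecast of 27.0 kcal/mol for the barrier in electronic energy above the separated molecules at ωB97M-V/def2-TZVP//B3LYP-D3(BJ)/def2-SVP in the gas phase came out 4.9 kcal/mol too high.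

We stay with the same geometries and mark the gaps between levels on the board. In electronic energy in the gas phase, the change from B3LYP-D3(BJ)/def2-SVP to B3LYP-D3(BJ)/def2-TZVP//B3LYP-D3(BJ)/def2-SVP raises the barrier, counted from the separated molecules, by 3.7 kcal/mol. Likewise, in electronic energy in the gas phase, the change from B3LYP-D3(BJ)/def2-SVP to M06-2X/def2-TZVP//B3LYP-D3(BJ)/def2-SVP raises the barrier, counted from the separated molecules, by 7.7 kcal/mol.

Now we turn to where the step leads. The step has a reaction energy in electronic energy between the minima at the two ends of the path at B3LYP-D3(BJ)/def2-SVP in the gas phase that comes to -25.3 kcal/mol. We also have a reaction energy in electronic energy between the minima at the two ends of the path at ωB97M-V/def2-TZVP//B3LYP-D3(BJ)/def2-SVP in the gas phase that comes to -30.0 kcal/mol. The calculation adds a reaction energy in electronic energy between the separate, relaxed molecules of the two sides at ωB97M-V/def2-TZVP//B3LYP-D3(BJ)/def2-SVP in the gas phase that comes to -36.4 kcal/mol. The blind forecast of -24.0 kcal/mol for the reaction energy in electronic energy between the separate, relaxed molecules of the two sides at ωB97M-V/def2-TZVP//B3LYP-D3(BJ)/def2-SVP in the gas phase came out 12.4 kcal/mol too high.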